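`COC(=O)[C:7]#[N+:2][N-:1]C.CC(=O)OCC[C:8]#[CH:6]`

Let us begin with the ring of atoms in which the bonds change. You have five of them at the transition state: C7, N2 and N1 from one molecule, C8 and C6 from the other. Here is the reaction as drawn, with those labels on it: `COC(=O)[C:7]#[N+:2][N-:1]C.CC(=O)OCC[C:8]#[CH:6]>>COC(=O)[c:7]1[n:2][n:1](C)[cH:6][c:8]1CCOC(C)=O`. The step drawn here, read from left to right, is a 1,3-dipolar cycloaddition of a nitrile imine to an alkyne.

What do you have on the left? In `C[N-:1][N+:2]#[C:7]C(=O)OC` the chain runs from C7 through N2 to N1. C7 carries the methyl ester group and is drawn triple-bonded to N2. N2 bears a formal positive charge, and N1 bears a formal negative charge and a methyl group. In `[CH:6]#[C:8]CCOC(C)=O` you find a terminal triple bond, C8-C6: C6 carries the hydrogen, and C8 carries a two-carbon chain that ends in the acetate ester.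

And on the right? In `COC(=O)[c:7]1[n:2][n:1](C)[cH:6][c:8]1CCOC(C)=O` all five atoms stand in one ring, with the methyl group on N1, the methyl ester group on C7, the chain on C8 and the hydrogen on C6. Which bonds must form? Two, and you can read them off the drawing: C7-C8 and N1-C6. C7 and N1 are the ends of one molecule's chain, and C8 and C6 are the ends of the other's triple bond.

Now we walk the path from the reactant end to the product end, and you carry two conventions with you. What follows is electronic energy at B3LYP-D3(BJ)/def2-SVP in the gas phase wherever nothing else is named, with each barrier counted from the complex of the two partners. By bond order is meant the Wiberg bond order in the IAO basis, by charge the IAO charge. The path has a single stage.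

Where does the transition state lie? The transition state comes at 22% of the stretch of the path in which the bonds change. And by bond order, how far on is it? The two forming bonds have made 16% of their change in bond order at the transition state, on average: by that measure (under 40% early, over 60% late) it is early; where it lies on the way, in per cent of the stretch, is another measure. How high is the barrier? The calculation finds a 10.4 kcal/mol barrier in electronic energy above the complex of the two partners at B3LYP-D3(BJ)/def2-SVP in the gas phase. Beside it stands a 13.3 kcal/mol barrier in electronic energy above the complex of the two partners at ωB97M-V/def2-TZVP//B3LYP-D3(BJ)/def2-SVP in the gas phase.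

Now put your eye on C7 and C8, then on N1 and C6. At 25% of the stretch of the path in which the bonds change the electronic energy at B3LYP-D3(BJ)/def2-SVP in the gas phase is 10.3 kcal/mol above the complex of the two partners, with C7-C8 at 2.31 Å (bond order 0.26), N1-C6 at 2.34 Å (0.23). Stay with those same two pairs of atoms, C7 with C8 and N1 with C6. At 99% of that stretch the energy is -86.2 kcal/mol, with C7-C8 at 1.48 Å (bond order 1.22), N1-C6 at 1.45 Å (1.18). At 99% of that stretch the path is not yet at its end: the energy there lies 18.8 kcal/mol above the minimum at the product end of the path. The calculation gives a -105.0 kcal/mol reaction energy in electronic energy between the minima at the two ends of the path at B3LYP-D3(BJ)/def2-SVP in the gas phase.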